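Looking at `C[NH:5][CH3:4]` and `[NH:1]=[C:7](N)N`, the forecaster thought of a double hydrogen transfer running through a ring. For the naming in these notes: partner A is `C[NH:5][CH3:4]`, which bears H5, C4, N5 and H4, and partner B is `[NH:1]=[C:7](N)N`, which bears N1 and C7. Reading the drawn structures: H5 leaves N5 and ends up on C7, H4 leaves C4 and ends up on N1. The products are `[CH2:4]=[N:5]C` and `N[CH:7](N)[NH2:1]`. The reacting atoms N5, H5, C7, N1, H4 and C4 make up a ring of six atoms at the transition state.

The forecaster reasoned that the hydrogens are badly matched to their destinations. It thought that an amine hydrogen on nitrogen would be a poor hydride donor toward carbon, and that a methyl hydrogen next to nitrogen would be only a weak proton donor. The forecaster argued that saturating C7 would cost partner B the delocalisation of its nitrogen lone pairs into the central carbon. With two bonds to hydrogen to be broken in the ring and no electronic help in sight, the barrier was expected to be high. The forecaster also assumed that the step would cost energy overall, so the transition state should come late. Both hydrogens were expected to sit closer to their new atoms than to their old ones. For H4 the forecaster pictured a clearly stretched bond to C4, and it pictured the new bond to N1 as close to made.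

Now what the calculation says, geometry to start with. For the bond that H4 gives up, the reference value is C4-H4 measuring 1.11 Å at the reactant end of the path, and the optimised saddle point has C4-H4 measuring 1.64 Å at the transition state. On this length, the forecast of 1.38 Å for C4-H4 was 0.26 Å too short. The other end of the same transfer is the new bond to N1: the saddle point shows H4-N1 measuring 1.13 Å, against H4-N1 measuring 1.02 Å at the product end of the path. The blind forecast of 1.28 Å for H4-N1 at the transition state was 0.15 Å too long, which counts as a hit. For the H5 transfer the computed structure has N5-H5 measuring 1.15 Å and H5-C7 measuring 1.52 Å. The guess that both hydrogens would sit closer to their new atoms does not hold for H5, which is still closer to N5.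

Next question: how far has each bond come? A note on definitions: the bond orders are of Wiberg's kind, in the IAO basis and the charges are IAO charges. For the H4 pair, C4-H4 has covered 74% of the way to its product bond order at the transition state, and H4-N1 has covered 73% of the way to its product bond order. For the H5 pair, N5-H5 has covered 29% of the way to its product bond order, and H5-C7 has covered 31% of the way to its product bond order. Over the whole ring, the four forming and breaking bonds have made 52% of their change in bond order on average. Regarding where the saddle point lies, the blind forecast that the transition state would be late does not hold: the saddle point is central.

Then the energies. Convention for these notes: energies are given in electronic energy at B3LYP-D3(BJ)/def2-SVP in the gas phase, unless something else is named, and a barrier is counted from the separated molecules. Splitting the climb into its parts, the 61.5 kcal/mol of electronic energy to distort partner A, the 27.7 kcal/mol of electronic energy to distort partner B and the electronic interaction energy of -34.3 kcal/mol between them add up to the barrier of 54.9 kcal/mol in electronic energy above the separated molecules at B3LYP-D3(BJ)/def2-SVP in the gas phase. Single points on the same geometries are worth keeping alongside: a 66.3 kcal/mol barrier in electronic energy above the separated molecules at M06-2X/def2-TZVP//B3LYP-D3(BJ)/def2-SVP in the gas phase and a 67.9 kcal/mol barrier in electronic energy above the separated molecules at ωB97M-V/def2-TZVP//B3LYP-D3(BJ)/def2-SVP in the gas phase both come out of the calculation. The height to compare is a 54.9 kcal/mol barrier in electronic energy above the separated molecules at B3LYP-D3(BJ)/def2-SVP in the gas phase. As to that height, the blind forecast of 46.0 kcal/mol for the barrier in electronic energy above the separated molecules at B3LYP-D3(BJ)/def2-SVP in the gas phase was 8.9 kcal/mol too low.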